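How high is the barrier for `COC(OC)[C:3]1=[CH:6][CH2:9][C:1](=O)[O:5][CH2:7]1>>COC(OC)[C:3]([CH:6]=[CH2:9])=[CH2:7].O=[C:1]=[O:5]`, and what happens to that number at other levels of theory?

Let us begin with the drawn reactant, a six-membered ring that holds one oxygen atom. C1 carries the carbonyl oxygen and is bonded to the ring oxygen O5 and to the methylene carbon C9. On the other side of O5 stands the methylene carbon C7, which is attached to C3. C3 bears the side chain, a carbon with two methoxy groups and one hydrogen, and is joined to C6 by the ring's double bond. C6 carries one hydrogen and links C3 to C9.

Now compare the two sides. C9-C1 and C7-O5 break. C9-C6, C3-C7 and O5-C1 each rise to a double bond, while C6-C3 drops to a single bond. As drawn, from left to right, this step is a retro-hetero-Diels-Alder loss of carbon dioxide from a 3,6-dihydro-2-pyranone to a diene.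

The saddle point and the minima on both sides were optimised at B3LYP-D3(BJ)/def2-SVP, and the other levels are single points on those geometries. How high does the saddle point stand, and what number does each level give for it? Here, unless something else is named, an energy here is an electronic energy at B3LYP-D3(BJ)/def2-SVP in the gas phase, and a barrier is counted from the reactant at its lowest located minimum.

The calculation places the saddle point at a 39.1 kcal/mol barrier in electronic energy above the reactant at its lowest located minimum at B3LYP-D3(BJ)/def2-SVP in the gas phase. The single point with another basis set brings a 37.8 kcal/mol barrier in electronic energy above the reactant at its lowest located minimum at B3LYP-D3(BJ)/6-31G(d)//B3LYP-D3(BJ)/def2-SVP in the gas phase. With another functional and another basis set, the calculation arrives at a 44.4 kcal/mol barrier in electronic energy above the reactant at its lowest located minimum at ωB97X-D/def2-TZVP//B3LYP-D3(BJ)/def2-SVP in the gas phase.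

Now take the diene and carbon dioxide as separate molecules and set them against the reactant. The geometry's own level gives a reaction energy of 5.0 kcal/mol in electronic energy between the separate, relaxed molecules of the two sides at B3LYP-D3(BJ)/def2-SVP in the gas phase. The single point with another basis set brings a reaction energy of 5.8 kcal/mol in electronic energy between the separate, relaxed molecules of the two sides at B3LYP-D3(BJ)/6-31G(d)//B3LYP-D3(BJ)/def2-SVP in the gas phase. With another functional and another basis set, the calculation arrives at a reaction energy of 2.8 kcal/mol in electronic energy between the separate, relaxed molecules of the two sides at ωB97X-D/def2-TZVP//B3LYP-D3(BJ)/def2-SVP in the gas phase.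

How large is each shift in the barrier? Take the levels in the same order. In electronic energy in the gas phase, the change from B3LYP-D3(BJ)/def2-SVP to B3LYP-D3(BJ)/6-31G(d)//B3LYP-D3(BJ)/def2-SVP lowers the barrier, counted from the reactant at its lowest located minimum, by 1.4 kcal/mol. For the remaining single point, in electronic energy in the gas phase, the change from B3LYP-D3(BJ)/def2-SVP to ωB97X-D/def2-TZVP//B3LYP-D3(BJ)/def2-SVP raises the barrier, counted from the reactant at its lowest located minimum, by 5.2 kcal/mol.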